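On seeing `N([C@@H](CC(C)C)C)C([C@@H](NC(=O)c1ccc(-[c:11]2[n:2][n:9][c:5]([n:4][n:1]2)C)cc1)CC(O)=O)=O.CO[CH:7]=[CH2:8]>>C(O)(=O)C[C@@H](C(=O)N[C@H](C)CC(C)C)NC(c1ccc([C@@:11]23[N:1]=[N:4][C@@:5](C)([C@@H:7]([CH2:8]2)OC)[N:9]=[N:2]3)cc1)=O`, the forecaster reasoned that the tetrazine ring of the substrate would be electron-poor and that the methyl vinyl ether would be electron-rich. The forecaster was given the structures, the changing bonds, the method and what was asked, and no number.

This is a cycloaddition of an alkene to a tetrazine, as far as the bicycle that still holds nitrogen.

The drawing fixes the places of the groups. C11 carries the aryl ring and C5 carries a methyl group. C7 bears the methoxy group and C8 is the terminal alkene carbon. The product has the new bonds C11-C8 and C5-C7, a single bond C8-C7, and double bonds N9-N2 and N1-N4.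

The forecaster expected the step to be concerted but clearly asynchronous. It reasoned that the methoxy group would place most of the highest occupied orbital density on C8. The forecaster concluded that C8 would be the nucleophilic end and that it would attack well ahead of C7. C11 was thought to be a good electrophilic site because developing negative charge could spread into the ring nitrogens and the aryl group, but the forecaster was mistaken about the aryl group, which loses conjugation with the ring as C11 becomes saturated. C7 was expected to develop partial positive character with support from the oxygen lone pair. The forecaster judged that the methyl group on C5 should also slow the formation of C5-C7. It inferred that C11-C8 would be fairly advanced at the saddle point and that C5-C7 would be clearly the longer of the two.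

The height of the barrier called for a separate argument. The forecaster thought that the ring nitrogens would lower the acceptor orbital. It reasoned that a simple alkene should still leave a real barrier. The forecaster argued that dispersion attraction between the two partners should remove much of the distortion cost. It assumed that the match of donor and acceptor should lower that cost further. The forecaster judged that the methyl group and the lack of a strongly withdrawing group on the ring should keep the barrier up.

The neural network potential OrbMol v2 provided the energies and geometries. The potential aims to copy ωB97M-V with def2-TZVPD. Geometries and energies both include a correction from a small network taught on similar steps at the potential's target DFT level.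

Numbers mean gas-phase electronic energy, measured from the isolated molecules.

For the climb from the two reactants the calculation shows a 15.4 kcal/mol barrier. The blind forecast of 9.0 kcal/mol for the barrier proved 6.4 kcal/mol too low. Next comes a -16.7 kcal/mol reaction energy between the isolated, relaxed molecules of both sides. The barrier is that of one starting conformer.

The saddle point itself is the next picture to read. The charges and the Wiberg bond orders come from GFN2-xTB. Where has the charge gone, and how far has each bond changed? The substrate has taken up electron density at the saddle point, and the methyl vinyl ether has given up electron density at the transition state. In the fragment from the ether stands C8-C7 with a bond order of 1.43 in the transition state. Around C11 the ring shows N2-C11 with a bond order of 1.19 and C11-N1 with a bond order of 1.17. Around C5 it shows C5-N9 with a bond order of 1.24 and C5-N4 with a bond order of 1.24. Between the nitrogens stand N9-N2 with a bond order of 1.54 and N1-N4 with a bond order of 1.56. The two new bonds appear as C11-C8 with a bond order of 0.41 and C5-C7 with a bond order of 0.25.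

Distances complete the picture. For comparison, the computation gives C11-C8 of length 1.55 Å at the path's product end and a C5-C7 distance of 1.56 Å at the product end. The bond to C8 shows a C11-C8 distance of 1.99 Å at the saddle point. The forecast of 2.07 Å for C11-C8 was 0.08 Å too long. The bond to C7 comes in with C5-C7 measuring 2.21 Å at the saddle point. The guess of 2.48 Å for C5-C7 lay 0.27 Å too long.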